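`CC(=O)OCc1cccc[c:7]1[N+:6]#[C-:9]`

A six-membered benzene ring carries two groups on neighbouring ring carbons. One is the isocyano group, bonded to the ring carbon C7 through N6, with a formal positive charge on N6 and a formal negative charge on the terminal carbon C9. The other is a methylene group that joins the ring to the oxygen of an acetate ester.

The reaction as drawn is `CC(=O)OCc1cccc[c:7]1[N+:6]#[C-:9]>>CC(=O)OCc1cccc[c:7]1[C:9]#[N:6]`.

As drawn, from left to right, this step is a rearrangement of an isocyanide to a nitrile.

Which bonds change? C7-C9 forms and C7-N6 breaks. C9 and N6 stay bonded to each other, and the formal charges are gone on the right. The methylene group, the ester group and the other ring atoms keep their bonds.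

How high does the saddle point between these two structures lie? The level is ωB97M-V/def2-TZVP//B3LYP-D3(BJ)/def2-SVP in the gas phase and the energies are given in electronic energy, unless something else is named; a barrier is counted from the reactant at its lowest located minimum. For this step, the calculation arrives at a barrier of 36.7 kcal/mol in electronic energy above the reactant at its lowest located minimum at ωB97M-V/def2-TZVP//B3LYP-D3(BJ)/def2-SVP in the gas phase.

From where can that height be taken? One molecule stands on the left, so there are no two partners to count from. The path itself ends in a minimum on the reactant side, and this is a starting point of its own. That starting point carries a barrier of 36.7 kcal/mol in electronic energy above the minimum at the reactant end of the path at ωB97M-V/def2-TZVP//B3LYP-D3(BJ)/def2-SVP in the gas phase.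

What happens to the height when the structures stay fixed and only the energy calculation changes? The barrier in electronic energy above the reactant at its lowest located minimum in the gas phase, always with the saddle point and the minima on both sides as optimised at B3LYP-D3(BJ)/def2-SVP, comes to 41.8 kcal/mol at B3LYP-D3(BJ)/def2-SVP, 38.5 kcal/mol at B3LYP/6-31G(d), 37.6 kcal/mol at M06-2X/def2-TZVP, 38.7 kcal/mol at ωB97X-D/def2-TZVP and 36.7 kcal/mol at ωB97M-V/def2-TZVP.

How large is each shift against the level that produced the geometries? In electronic energy in the gas phase, the change from B3LYP-D3(BJ)/def2-SVP to B3LYP/6-31G(d)//B3LYP-D3(BJ)/def2-SVP lowers the barrier, counted from the reactant at its lowest located minimum, by 3.3 kcal/mol. Next, in electronic energy in the gas phase, the change from B3LYP-D3(BJ)/def2-SVP to M06-2X/def2-TZVP//B3LYP-D3(BJ)/def2-SVP lowers the barrier, counted from the reactant at its lowest located minimum, by 4.2 kcal/mol. Then, in electronic energy in the gas phase, the change from B3LYP-D3(BJ)/def2-SVP to ωB97X-D/def2-TZVP//B3LYP-D3(BJ)/def2-SVP lowers the barrier, counted from the reactant at its lowest located minimum, by 3.1 kcal/mol.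

Where does the step lead? On the right, C9 is bonded to the ring carbon C7, and N6 is the terminal atom of the cyano group. The step comes with a -19.5 kcal/mol reaction energy in electronic energy between the minima at the two ends of the path at ωB97M-V/def2-TZVP//B3LYP-D3(BJ)/def2-SVP in the gas phase. Beside it stands a -19.1 kcal/mol reaction energy in electronic energy between the minima at the two ends of the path at B3LYP-D3(BJ)/def2-SVP in the gas phase.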